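In the lactam `C[CH:3]1[C:4](=O)[NH:7][CH:5]1C`, the ring carbons C3 and C5 each bear a methyl group and a hydrogen, C4 is the carbonyl carbon, and N7 bears a hydrogen. The step as drawn is `C[CH:3]1[C:4](=O)[NH:7][CH:5]1C>>[H]/[N:7]=[CH:5]/C.C[CH:3]=[C:4]=O`. Steps of two public data sets, computed anew, with the same pattern of forming, breaking and order-changing bonds between the same elements make up its class. The reactant is one neutral molecule with a ring of four atoms as drawn: C3 is joined to C4, C4 to N7, N7 to C5, and C5 back to C3. The drawing gives no configuration at C3 or C5. The nitrogen N7 is an amide nitrogen, flanked by the carbonyl carbon C4 and by the methyl-bearing carbon C5. The methyl-bearing carbon C3 stands next to the carbonyl carbon C4. The methyl groups, the hydrogens and the carbonyl oxygen all lie outside the ring. Two ring bonds break in this step, C5-C3 and N7-C4, and these two bonds share no atom. The other two ring bonds, C3-C4 and C5-N7, each rise to a double bond. The ring opens into two molecules, the imine `[H]/[N:7]=[CH:5]/C` and methylketene, `C[CH:3]=[C:4]=O`. In the imine, C5 keeps its methyl group and hydrogen and N7 keeps its hydrogen, and the new double bond joins the two atoms. In the ketene, C3 keeps its methyl group and hydrogen, while C4 now bears two double bonds, the new one to C3 and the carbonyl bond, which is drawn double on both sides of the arrow. Each methyl group and each hydrogen stays on its atom throughout. At the saddle point the reacting atoms C3, C4, N7 and C5 form a ring of four atoms. Electronic energies in the gas phase, barriers from the minimum at the reactant end of the path; both levels on geometries from B3LYP-D3(BJ)/def2-SVP. From M06-2X/def2-TZVP to ωB97M-V/def2-TZVP this step's barrier goes from 70.3 kcal/mol to 72.3 kcal/mol: by +2.0 kcal/mol. Eight of ten of the 85 steps of its class computed alike show a move between -0.3 kcal/mol and +1.7 kcal/mol, with a median of +0.6 kcal/mol: this step lies over the upper end of that span. The barrier at M06-2X/def2-TZVP with the class's median added came within 1.1 kcal/mol of the barrier at ωB97M-V/def2-TZVP in eight of ten or more of these steps: allow for as much on a next step of the class. On this step itself 70.3 kcal/mol with the median added gives 70.9 kcal/mol, 1.4 kcal/mol from the 72.3 kcal/mol at ωB97M-V/def2-TZVP: outside that allowance; without the median added the miss is 2.0 kcal/mol; this step is itself among the 85 steps counted.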